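`O[C:3](O)=[O:2].C[CH:4]=[CH2:5]`

Notes to self, groups on the reacting atoms: two hydroxyl groups sit on C3, beside its double bond to O2, and a methyl group sits on C4, next to the methylene end C5, in `O[C:3](O)=[O:2].C[CH:4]=[CH2:5]>>C[CH:4]1[C:3](O)(O)[O:2][CH2:5]1`. The steps of one class all share one pattern of changing bonds between the same elements; in this step a carbon-carbon bond forms, a carbon-oxygen bond forms, a carbon-carbon double bond becomes a single bond and a carbon-oxygen double bond becomes a single bond; the members are steps that start from two molecules, taken from a public data set and computed anew. Of a structure only the changing bonds, and which of them have an atom in common, decide on membership; 10 non-hydrogen atoms is the largest member's size. The partners are carbonic acid and propene. In carbonic acid, C3 is the one carbon and O2 is the one oxygen with no hydrogen on it. In propene, C4 and C5 are the two alkene carbons: C4 carries one hydrogen and C5 carries two. The new bond C4-C3 joins the methyl-bearing alkene carbon to the carbonyl carbon. The new bond C5-O2 joins the methylene end to the carbonyl oxygen. C4-C5 drops to a single bond. C3-O2 drops to a single bond. At the saddle point the reacting atoms form a ring of four atoms. New in the product is an oxetane ring of four atoms: C3 now bears O2, C4 and both hydroxyl groups, C4 bears the methyl group and one hydrogen, C5 bears two hydrogens, and O2 links C3 to C5. On geometries from B3LYP-D3(BJ)/def2-SVP throughout: electronic energies in the gas phase, with barriers from the separated molecules. At M06-2X/def2-TZVP this step's barrier is 65.1 kcal/mol, at ωB97M-V/def2-TZVP 63.8 kcal/mol: a move by -1.3 kcal/mol. The class's own record, 193 steps computed alike: a median move of -1.5 kcal/mol, eight of ten from -2.3 kcal/mol to -0.9 kcal/mol: this step lies inside that span. Take the barrier at M06-2X/def2-TZVP of a next step computed alike and add the median of its class; the barrier at ωB97M-V/def2-TZVP should lie within 0.8 kcal/mol of that: the sum lay that near in eight of ten or more of the steps counted. If nothing is added, this step's barrier at M06-2X/def2-TZVP is 1.3 kcal/mol off the one at ωB97M-V/def2-TZVP; the sum with the median, 63.6 kcal/mol, is 0.2 kcal/mol off, within the allowance. This step belongs to the 193 steps counted.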